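`COC(=O)[N-:8][N+:5](C)=[CH2:1].c1cc([C:2]#[CH:7])co1>>COC(=O)[N:8]1[N:5](C)[CH2:1][C:2](c2ccoc2)=[CH:7]1`

`CCC(=O)[N-:8][N+:5](C)=[CH2:1].c1cc([C:2]#[CH:7])co1>>CCC(=O)[N:8]1[N:5](C)[CH2:1][C:2](c2ccoc2)=[CH:7]1`

The two reactions drawn here belong to one class: read from left to right, each is a 1,3-dipolar cycloaddition of an azomethine imine to an alkyne.

The methoxy member and the ethyl member differ in one group, the substituent on the carbonyl carbon bound to N8: a methoxy group in the methoxy member, an ethyl group in the ethyl member. This carbonyl carbon is a direct neighbour of N8, a reacting atom, and the changed group lies one atom further off. In both members the azomethine imine is a chain of three atoms. C1, a methylene end, is double-bonded to N5, which bears a methyl group and the formal positive charge. N5 is singly bonded to N8, which bears the formal negative charge and the acyl group. The alkyne is the same in both members: a furan ring carrying an ethynyl group, with C2 as the alkyne carbon bound to the ring and C7 as the terminal alkyne carbon with its hydrogen. Two bonds form, C1-C2 and N8-C7, and none breaks as drawn. C1-N5 drops to a single bond. C2-C7, triple in the alkyne, is drawn as a double bond in the product. Each product contains a five-membered ring of two nitrogens and three carbons, with one carbon-carbon double bond. In this ring N5 carries the methyl group, N8 the acyl group and C2 the furan ring, while C1 is a methylene group and C7 bears its hydrogen. Neither product carries a formal charge.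

Which barrier is the lower is said only for gaps over 1.0 kcal/mol; the numbers compared are electronic energies at B3LYP-D3(BJ)/def2-SVP; no structure is optimised anew in the solvent model: the geometries are the gas-phase ones; both members' barriers are counted from the separated molecules. The methoxy member's barrier stands at 2.8 kcal/mol and the ethyl member's at 9.6 kcal/mol in the gas phase; the gap is 6.8 kcal/mol, and the lower barrier is the methoxy member's. The barriers in a conductor-like polarizable continuum model of acetonitrile are 7.2 kcal/mol for the methoxy member and 12.0 kcal/mol for the ethyl member: the two lie 4.8 kcal/mol apart, and the methoxy member has the lower barrier. With the change of medium the methoxy member's barrier moves by +4.4 kcal/mol and the ethyl member's by +2.4 kcal/mol; the gap between the two, counted as the ethyl member's barrier less the methoxy member's, changes from +6.8 kcal/mol to +4.8 kcal/mol, by 2.0 kcal/mol. Across 150 counted pairs of 171 reactions in this class, the sizes of the moves have these medians: 3.3 kcal/mol for a barrier, 0.6 kcal/mol for a gap; for eight of ten gaps the move is 1.2 kcal/mol or less; 104 of the pairs have a gap that is called in the gas phase: in the conductor-like model of acetonitrile the order is kept in 83 of these, turned round in none and too close to call in 21; the class's count takes in this pair too. Should a further pair of this class come up, the gap in the conductor-like model of acetonitrile is usually found within 1.2 kcal/mol of the gap in the gas phase; the barriers themselves move at least twice as far: 3.3 kcal/mol in the median against 0.6 kcal/mol; the 1.2 kcal/mol comes from the spread of the gaps' moves and says nothing of the error of the continuum model. Here the gap moves by 2.0 kcal/mol, which is beyond the allowance of 1.2 kcal/mol; the pair's order holds: the methoxy member has the lower barrier in the gas phase and in the conductor-like model of acetonitrile.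

How often such an estimate holds was counted on some computed cases of the class; for further cases it may hold less often.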